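`CC(=O)c1ccc([S@:6]([CH2:4][CH:3]=[CH2:7])=[O:8])cc1`

Let us start with what hangs on sulfur. S6 carries the oxygen O8, a benzene ring with an acetyl group para to it, and a methylene, C4. That methylene is joined to C3, and C3 is double-bonded to the terminal methylene C7. Here is the step as drawn: `CC(=O)c1ccc([S@:6]([CH2:4][CH:3]=[CH2:7])=[O:8])cc1>>CC(=O)c1ccc([S:6][O:8][CH2:7][CH:3]=[CH2:4])cc1`.

Across the two sides, C7-O8 forms and C4-S6 breaks. C3-C4 rises to a double bond, C7-C3 drops to a single bond, and S6-O8 drops to a single bond as well. The atoms S6, O8, C7, C3 and C4 form a ring of five atoms at the transition state. The step drawn here, read from left to right, is a [2,3]-sigmatropic rearrangement of an allylic sulfoxide or selenoxide (the Mislow-Evans type).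

When we talk about how far a bond has come, the bond orders are of Wiberg's kind, in the IAO basis and the charges are IAO charges, at B3LYP-D3(BJ)/def2-SVP.

What should the acetyl group do? The forecaster reasoned that it would make O8 a poorer nucleophile. It reasoned that the same group would also stabilise negative character developing on the sulfur-oxygen unit. The forecaster concluded that the two effects would largely cancel, and that the barrier would sit close to that of a plain aryl sulfoxide of this kind.

The forecaster pictured C4-S6 and C7-O8 both still stretched at the saddle point. The forecaster reasoned that the long and soft bonds of sulfur would lose order quickly with distance. It expected C4-S6 to have lost much of its bond order at that stretch and C7-O8 to be a small way formed. The forecaster concluded that C4-S6 should be further along than C7-O8.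

Now to the calculation, and to the saddle point, with a single imaginary frequency of 255i cm-1. The two ends of the path give us our scale, with C4-S6 measuring 1.90 Å at the reactant end of the path and C7-O8 measuring 1.44 Å at the product end of the path. The optimised saddle point has C7-O8 at 2.13 Å and C4-S6 at 2.48 Å at the transition state. For the forming bond, the forecast of 2.05 Å for C7-O8 came out 0.08 Å too short, which counts as a hit. The forecast of 2.30 Å for C4-S6 came out 0.18 Å too short.

How far has each bond come? C7-O8 stands at 33% of its change in bond order, while C4-S6 stands at 58% of its change in bond order. As for the sequence, along the path C7-O8 lags behind C4-S6. The blind forecast that C4-S6 would be further along than C7-O8 at the transition state holds: at the transition state, C7-O8 is less advanced than C4-S6. The three-carbon chain at that point carries a bond order of 1.47 for C3-C4 at the transition state and a bond order of 1.49 for C7-C3. Where does that put the saddle point on the path? The transition state is central, and along the path the bonds change in one stage.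

How high is the climb? Unless something else is named, an energy here is an electronic energy at ωB97M-V/def2-TZVP on geometries from B3LYP-D3(BJ)/def2-SVP in the gas phase, and a barrier is counted from the reactant at its lowest located minimum. With the saddle point and the minima on both sides kept as optimised at B3LYP-D3(BJ)/def2-SVP, the barrier in electronic energy above the reactant at its lowest located minimum in the gas phase comes to 11.0 kcal/mol at B3LYP-D3(BJ)/def2-SVP, 12.6 kcal/mol at B3LYP-D3(BJ)/6-31G(d), 16.8 kcal/mol at B3LYP-D3(BJ)/def2-TZVP, 17.4 kcal/mol at ωB97X-D/def2-SVP and 23.4 kcal/mol at ωB97M-V/def2-TZVP. The blind forecast of 24.0 kcal/mol for the barrier in electronic energy above the reactant at its lowest located minimum at ωB97M-V/def2-TZVP//B3LYP-D3(BJ)/def2-SVP in the gas phase came out 0.6 kcal/mol too high, which counts as a hit.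

And where does the step end? We arrive at a reaction energy of -0.4 kcal/mol in electronic energy between the separate, relaxed molecules of the two sides at ωB97M-V/def2-TZVP//B3LYP-D3(BJ)/def2-SVP in the gas phase. In solution an allylic sulfoxide is as a rule more stable than its sulfenate, so that rearrangement usually runs slightly uphill.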